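`CO/[CH:1]=[CH:9]/[CH:5]=[CH:7]\[CH:4]=[C:3](\C(F)(F)F)[CH3:10]`

A methoxy group sits on C1, a trifluoromethyl group sits on C3, and C3 also bears the methyl carbon C10 that carries H10: `CO/[CH:1]=[CH:9]/[CH:5]=[CH:7]\[CH:4]=[C:3](\C(F)(F)F)[CH3:10]>>CO[CH2:1]/[CH:9]=[CH:5]\[CH:7]=[CH:4]/[C:3](C(F)(F)F)=[CH2:10]`. As drawn, from left to right, this step is a [1,7]-sigmatropic hydrogen shift. H10-C10 breaks and H10-C1 forms. Along the chain, C9-C1 drops to a single bond, C5-C9 rises to a double bond, C7-C5 drops to a single bond, C4-C7 rises to a double bond, C3-C4 drops to a single bond and C10-C3 rises to a double bond.

The forecaster reasoned that the methoxy group would make C1 a good acceptor of the hydrogen. It reasoned that the trifluoromethyl group would polarise the breaking H10-C10 bond. This push-pull arrangement should lower the barrier relative to a bare triene, and coiling the chain should cost energy. The forecaster judged the enol ether conjugation of the reactant and its trisubstituted alkene to be stabilising. It reasoned that the product would trade these for a terminal methylene and a methoxy group cut off from the pi system. It concluded that the step would be uphill.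

The level is ωB97M-V/def2-TZVP//B3LYP-D3(BJ)/def2-SVP in the gas phase and the energies are given in electronic energy, unless something else is named; a barrier is counted from the reactant at its lowest located minimum. The calculation gives a 34.3 kcal/mol barrier in electronic energy above the reactant at its lowest located minimum at ωB97M-V/def2-TZVP//B3LYP-D3(BJ)/def2-SVP in the gas phase. The blind forecast of 26.0 kcal/mol for the barrier in electronic energy above the reactant at its lowest located minimum at ωB97M-V/def2-TZVP//B3LYP-D3(BJ)/def2-SVP in the gas phase was 8.3 kcal/mol too low.

The same saddle point can be quoted in other kinds of energy. With zero-point energy included, the figure is a 31.4 kcal/mol barrier in electronic energy with zero-point energy above the reactant at its lowest located minimum at ωB97M-V/def2-TZVP//B3LYP-D3(BJ)/def2-SVP in the gas phase. Thermal terms then bring a 30.5 kcal/mol barrier in enthalpy above the reactant at its lowest located minimum at ωB97M-V/def2-TZVP//B3LYP-D3(BJ)/def2-SVP in the gas phase. The free energy of activation is the gap in free energy between the saddle point and the reactant minimum. The harmonic treatment yields a 32.9 kcal/mol barrier in free energy (harmonic, 1 atm) above the reactant at its lowest located minimum at ωB97M-V/def2-TZVP//B3LYP-D3(BJ)/def2-SVP in the gas phase. The other treatment of the low modes yields a 32.5 kcal/mol barrier in free energy (low modes after Grimme, 1 atm) above the reactant at its lowest located minimum at ωB97M-V/def2-TZVP//B3LYP-D3(BJ)/def2-SVP in the gas phase. With the other standard state, the harmonic treatment comes to a 32.9 kcal/mol barrier in free energy (harmonic, 1 M) above the reactant at its lowest located minimum at ωB97M-V/def2-TZVP//B3LYP-D3(BJ)/def2-SVP in the gas phase. The low-mode treatment there has a 32.5 kcal/mol barrier in free energy (low modes after Grimme, 1 M) above the reactant at its lowest located minimum at ωB97M-V/def2-TZVP//B3LYP-D3(BJ)/def2-SVP in the gas phase.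

Next comes the level of theory. On the geometries optimised at B3LYP-D3(BJ)/def2-SVP, the saddle point's and those of the minima on both sides, the barrier in electronic energy above the reactant at its lowest located minimum in the gas phase comes to 29.0 kcal/mol at B3LYP-D3(BJ)/def2-SVP, 30.9 kcal/mol at B3LYP-D3(BJ)/def2-TZVP, 32.6 kcal/mol at M06-2X/6-311+G(d,p), 32.7 kcal/mol at M06-2X/6-31G(d) and 34.3 kcal/mol at ωB97M-V/def2-TZVP. The reference for each shift is the level of the geometry. Staying with the same functional, set against B3LYP-D3(BJ)/def2-SVP, B3LYP-D3(BJ)/def2-TZVP//B3LYP-D3(BJ)/def2-SVP raises the barrier, counted from the reactant at its lowest located minimum, by 1.9 kcal/mol, both in electronic energy in the gas phase. With the other functional, set against B3LYP-D3(BJ)/def2-SVP, M06-2X/6-31G(d)//B3LYP-D3(BJ)/def2-SVP raises the barrier, counted from the reactant at its lowest located minimum, by 3.7 kcal/mol, both in electronic energy in the gas phase, and set against B3LYP-D3(BJ)/def2-SVP, M06-2X/6-311+G(d,p)//B3LYP-D3(BJ)/def2-SVP raises the barrier, counted from the reactant at its lowest located minimum, by 3.6 kcal/mol, both in electronic energy in the gas phase.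

The step ends with a reaction energy in electronic energy between the minima at the two ends of the path at ωB97M-V/def2-TZVP//B3LYP-D3(BJ)/def2-SVP in the gas phase that comes to 7.6 kcal/mol. It also carries a reaction energy in electronic energy between the minima at the two ends of the path at B3LYP-D3(BJ)/def2-SVP in the gas phase that comes to 9.9 kcal/mol. It has as well a reaction energy in electronic energy between the separate, relaxed molecules of the two sides at ωB97M-V/def2-TZVP//B3LYP-D3(BJ)/def2-SVP in the gas phase that comes to 15.4 kcal/mol. The blind forecast of 3.0 kcal/mol for the reaction energy in electronic energy between the separate, relaxed molecules of the two sides at ωB97M-V/def2-TZVP//B3LYP-D3(BJ)/def2-SVP in the gas phase was 12.4 kcal/mol too low.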